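How close do the two reacting carbons stand at the transition state of the step on our board? Let us write it out: `FC(F)(F)C1C[C@@](C(N(c2c(Cl)cc(C#N)c([c:5]2)C(F)(F)F)C[CH:7]=[CH2:1])=O)(C)NN=1>>O=C(N1C[CH:7][CH2:1][c:5]2c(c(C#N)cc(c12)Cl)C(F)(F)F)[C@@]1(C)CC(C(F)(F)F)=NN1`. We begin on the left. C5 is the radical centre, a carbon of the benzene ring that carries no substituent. Its two ring neighbours bear the amide nitrogen and the trifluoromethyl group. The chlorine and the cyano group sit further round the same ring. That amide nitrogen also carries the allyl group, whose double bond joins C7 to the terminal carbon C1. Its carbonyl group links it to the second ring, the one with two adjacent nitrogens, and we see no drawn bond change there. What happens here is a closure of a six-membered ring by an aryl radical onto an allyl group. One bond forms, C1-C5. C1-C7 drops to a single bond, and on the right we find the radical centre on C7, inside the new ring.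

So we have two bonds to watch, and two questions to put. How much has C1-C7 stretched at the transition state, and how far apart are C1 and C5 there? We take the reactant as our reference, with C1-C7 of length 1.32 Å at the start of the path. The transition state has C1-C7 at 1.35 Å at the transition state and C1-C5 at 2.34 Å in the transition state. The product has a C1-C7 separation of 1.49 Å at the path's end and C1-C5 at 1.52 Å at the product end of the path.

Now we turn to the energies. For these, gas-phase electronic energy is meant, counted from the minimum at the start of the path. The energies and geometries were produced by the neural network potential OrbMol v2. How high is the climb to that transition state? We find a barrier that comes to 3.9 kcal/mol. And where does the step come out? The calculation puts it at a -34.8 kcal/mol reaction energy between the path's two minima. One initial conformer underlies the barrier. The potential imitates ωB97M-V with def2-TZVPD.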